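Look at this reaction with me, with nothing but the structures in front of you: `C[S:8]Cc1ccc(Cl)cc1.C[CH2:2][Br:3]>>C[S@@+:8](Cc1ccc(Cl)cc1)[CH2:2]C.[Br-:3]`. As drawn, from left to right, this step is a bimolecular alkylation of a sulfide by an alkyl halide to a sulfonium salt. Partner A is `C[S:8]Cc1ccc(Cl)cc1`, which bears S8, and partner B is `C[CH2:2][Br:3]`, which bears C2 and Br3.

What would somebody think at this first glance? The forecaster reasoned that S8 would attack C2 with a lone pair and send the bromide away. It reasoned that the sulfur of a neutral sulfide would have its lone pairs fairly available. It expected no neighbouring pi system to help the carbon under attack. And what would this cost? The forecaster argued that two neutral partners would have to become a cation and an anion along the path. It expected the polar medium to ease that separation, but it expected a cost to remain from a strong carbon-bromine bond and a sulfur-carbon bond only partly made at the saddle point. The forecaster concluded that this cost would make up the barrier above a preformed complex.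

What would the saddle point look like? The forecaster pictured C2-Br3 stretched beyond its normal length there. It pictured S8-C2 as still long next to a finished sulfonium bond. It reasoned that a neutral nucleophile would have to build charge up and could not merely shift it. The forecaster judged that the stretched bond and the part-made bond would balance, and it concluded that the transition state would be central.

Now let us open the calculation. Is there a true saddle point between the two ends? The optimised structure has a single imaginary frequency of 372i cm-1, and the path runs in one stage. Look at what moves in that mode: S8-C2 makes up 55% of the stretching of the two forming and breaking bonds in the imaginary mode, and C2-Br3 makes up 45% of the stretching of the two forming and breaking bonds in the imaginary mode.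

Take the bond to bromine now. In the calculation you meet a C2-Br3 distance of 1.99 Å at the reactant end of the path, then a C2-Br3 distance of 2.59 Å at the transition state. For this bond, the forecast of 2.50 Å for C2-Br3 was 0.09 Å too short, which counts as a hit.

Turn to the bond being made. The saddle point has an S8-C2 distance of 2.50 Å. The forecast of 2.35 Å for S8-C2 was 0.15 Å too short, which counts as a hit. The path closes with an S8-C2 distance of 1.83 Å at the product end of the path. And how do the three reacting atoms line up? S8, C2 and Br3 make an angle S8-C2-Br3 of 159° at the transition state.

Lengths are one measure, and bond orders are another. Charges are IAO charges and bond orders are Wiberg bond orders in the IAO basis, at B3LYP-D3(BJ)/ma-def2-SVP (with p functions on hydrogen). The computed saddle point carries S8-C2 with a bond order of 0.39 at the transition state and C2-Br3 with a bond order of 0.41. How far have the two bonds come? S8-C2 has made 40% of its change in bond order, and C2-Br3 has made 57% of its change in bond order. On average the two forming and breaking bonds stand at 49% of their change in bond order, and the calculation adds a synchronicity of 0.83 at the transition state. What kind of transition state have you got, then? The blind forecast that the transition state would be central holds: this is a central transition state.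

Next, follow the charges atom by atom. S8 carries a charge of 0.04 e on S8 at the reactant end of the path, against a charge of 0.26 e on S8 at the transition state. C2 carries a charge of -0.22 e on C2 at the reactant end of the path, against a charge of -0.11 e on C2 at the transition state. Br3 carries a charge of -0.15 e on Br3 at the reactant end of the path, against a charge of -0.67 e on Br3 at the transition state. Now count by partner: partner A has given up 0.32 e of charge at the transition state, and partner B has taken up 0.32 e of charge at the transition state.

Before you read any energy, note the ground rules: energies are given in electronic energy at ωB97M-V/def2-TZVP//B3LYP-D3(BJ)/ma-def2-SVP (with p functions on hydrogen) in a conductor-like polarizable continuum model of acetonitrile, unless something else is named, and a barrier is counted from the complex of the two partners; the geometries were optimised in that medium too. Which way round do the frontier orbitals pair up? The gap from the HOMO of partner B to the LUMO of partner A at B3LYP-D3(BJ)/ma-def2-SVP (with p functions on hydrogen), 6.8 eV, is larger than the gap from the HOMO of partner A to the LUMO of partner B at B3LYP-D3(BJ)/ma-def2-SVP (with p functions on hydrogen), 5.8 eV.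

What does each partner pay to reach its shape at the saddle point? The electronic distortion energy of partner A at B3LYP-D3(BJ)/ma-def2-SVP (with p functions on hydrogen) in a conductor-like polarizable continuum model of acetonitrile, 0.5 kcal/mol, is smaller than that of partner B, 23.1 kcal/mol. On the other side of the ledger, the calculation has an electronic interaction energy of -12.3 kcal/mol between the two distorted partners at the transition state at B3LYP-D3(BJ)/ma-def2-SVP (with p functions on hydrogen) in a conductor-like polarizable continuum model of acetonitrile.

Where does the whole path end up? The two ends differ by a -7.6 kcal/mol reaction energy in electronic energy between the minima at the two ends of the path at ωB97M-V/def2-TZVP//B3LYP-D3(BJ)/ma-def2-SVP (with p functions on hydrogen) in a conductor-like polarizable continuum model of acetonitrile.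

And how high is the climb? The computed values open with a barrier of 11.2 kcal/mol in electronic energy above the separated molecules at B3LYP-D3(BJ)/ma-def2-SVP (with p functions on hydrogen) in a conductor-like polarizable continuum model of acetonitrile. Then comes a barrier of 23.6 kcal/mol in electronic energy above the complex of the two partners at ωB97M-V/def2-TZVP//B3LYP-D3(BJ)/ma-def2-SVP (with p functions on hydrogen) in a conductor-like polarizable continuum model of acetonitrile. The blind forecast of 23.0 kcal/mol for the barrier in electronic energy above the complex of the two partners at ωB97M-V/def2-TZVP//B3LYP-D3(BJ)/ma-def2-SVP (with p functions on hydrogen) in a conductor-like polarizable continuum model of acetonitrile was 0.6 kcal/mol too low, which counts as a hit.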